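I read the structures before anything else. In the methyl member the alkene is `C=[CH:1]C` and its partner is `N[N:7](O)[CH:2]=O`. C1 is a vinylic carbon. It carries H1, a double bond to a methylene end, and the methyl group. In the partner, N7 bears an amino group, a hydroxyl group and the formyl carbon C2. The whole step reads `C=[CH:1]C.N[N:7](O)[CH:2]=O>>C=[C:1](C)[CH:2]=O.N[NH:7]O`. C1-C2 forms and H1-N7 forms. C1-H1 breaks and N7-C2 breaks. The four reacting atoms make a ring of four atoms at the transition state.

Now the one change. In the hydrogen member the alkene is `C=[CH2:1]`, and C1 carries a hydrogen where the methyl group stood. The partner is untouched. The varied group sits directly on C1, an atom that takes part in one forming bond and one breaking bond.

What would that do to the barrier? The forecaster reasoned that a methyl group on C1 would feed some electron density into that carbon and would help its attack on C2. It thought that this benefit would be outweighed by the room the methyl group takes up next to the four reacting atoms. The forecaster expected no help from the product side. It concluded that the hydrogen member would have the lower barrier, and it guessed a gap to go with that.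

I need an energy convention before I go on: what follows is electronic energy at B3LYP-D3/TZVP in the gas phase wherever nothing else is named, with each barrier counted from the separate reactants, each as the data set optimised it on its own. The energies are the RGD1 data set's own, at B3LYP-D3/TZVP; the set assigned each saddle point to its reaction with a trained classifier and reports no path followed from any of them at a DFT level; bond orders and charges are ours, at B3LYP-D3(BJ)/def2-SVP on the data set's geometries. On which member comes out below the other: the blind forecast that the hydrogen member would have the lower barrier does not hold: the barrier in electronic energy at B3LYP-D3/TZVP in the gas phase (above the separate reactants, each as the data set optimised it on its own) for the hydrogen member, 61.1 kcal/mol, is higher than that for the methyl member, 60.0 kcal/mol. As for the size of the gap, the blind forecast of 2.0 kcal/mol for the gap by which the hydrogen member would lie below the other, both barriers taken in electronic energy at B3LYP-D3/TZVP in the gas phase (above the separate reactants, each as the data set optimised it on its own), came out 3.1 kcal/mol too large. Stated from one member to the other, the barrier in electronic energy at B3LYP-D3/TZVP in the gas phase (above the separate reactants, each as the data set optimised it on its own) of the methyl member lies 1.1 kcal/mol below that of the hydrogen member.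

Next I look at each saddle point. A word on the measure I use: the bond orders are of Wiberg's kind, in the IAO basis, at B3LYP-D3(BJ)/def2-SVP on the data set's geometries. The group stands on C1. I ask about the bond to the departing hydrogen: the share of its change in bond order that C1-H1 has made at the transition state of the hydrogen member, 58%, and that at the transition state of the methyl member, 60%, are about the same. Then the new carbon-carbon bond at the same atom: the share of its change in bond order that C2-C1 has made at the transition state of the hydrogen member, 50%, and the share of its change in bond order that C1-C2 has made at the transition state of the methyl member, 47%, are about the same. Now the two bonds at N7, which lie one atom away from the change. For the bond to hydrogen, the share of its change in bond order that N7-H1 has made at the transition state of the hydrogen member, 43%, and the share of its change in bond order that H1-N7 has made at the transition state of the methyl member, 45%, are about the same. For the bond to the formyl carbon, the share of its change in bond order that N7-C2 has made at the transition state of the hydrogen member, 39%, and that at the transition state of the methyl member, 39%, are about the same.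

Within the methyl member I can set bonds against each other. The forming pair: C1-C2 and H1-N7 are about equally far along at the transition state of the methyl member. The breaking pair: at the transition state of the methyl member, C1-H1 is further along than N7-C2.

How evenly do the four bonds change? I find that the synchronicity at the transition state of the hydrogen member, 0.91, and that at the transition state of the methyl member, 0.91, are about the same. Averaged over the four bonds, the mean share of their change in bond order that the four forming and breaking bonds have made at the transition state of the hydrogen member, 48%, and that at the transition state of the methyl member, 48%, are about the same, and the transition state is central in both members.

What remains is the product side, where the reaction energy in electronic energy at B3LYP-D3/TZVP in the gas phase (between the molecules of the two sides, each as the data set optimised it on its own) for the methyl member, 6.7 kcal/mol, is lower than that for the hydrogen member, 8.0 kcal/mol.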